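What barrier and what reaction energy do three levels of theory give for the step that joins `CS[CH:8]=[C:6]=O` and `[O:5]=[CH:7]c1cc(F)cc(F)c1` into `CS[C@H]1C(=O)O[C@H]1c1cc(F)cc(F)c1`?

Two bonds have to be made. C8-C7 forms between the carbon bearing the methylthio group and the aldehyde carbon, and C6-O5 forms between the carbon carrying the terminal oxygen and the aldehyde oxygen. No bond breaks entirely: C8-C6 drops to a single bond, and C7-O5 drops to a single bond. With its labels, the step reads `CS[CH:8]=[C:6]=O.Fc1cc(F)cc([CH:7]=[O:5])c1>>CS[C@H:8]1[C:6](=O)[O:5][C@H:7]1c1cc(F)cc(F)c1`. The drawn product has a four-membered ring with one oxygen in it, and the methylthio and difluorophenyl groups stand on two neighbouring ring carbons.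

The saddle point and the minima on both sides were optimised at B3LYP-D3(BJ)/def2-SVP in the gas phase. Every other level is a single point on those structures. How high does the saddle point lie at each level? What reaction energy belongs to each? And by how much does each single point differ from the level of the optimisation?

Energies are given in electronic energy at B3LYP-D3(BJ)/def2-SVP in the gas phase, unless something else is named, and a barrier is counted from the separated molecules. The level of the optimisation yields a 15.0 kcal/mol barrier in electronic energy above the separated molecules at B3LYP-D3(BJ)/def2-SVP in the gas phase. The first single point brings a 22.4 kcal/mol barrier in electronic energy above the separated molecules at M06-2X/6-311+G(d,p)//B3LYP-D3(BJ)/def2-SVP in the gas phase. The second single point, on the same structures, brings a 16.1 kcal/mol barrier in electronic energy above the separated molecules at PBE0-D3(BJ)/def2-TZVP//B3LYP-D3(BJ)/def2-SVP in the gas phase.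

Now the two ends of the step, the product against the reactants. The optimisation level has a reaction energy in electronic energy between the separate, relaxed molecules of the two sides at B3LYP-D3(BJ)/def2-SVP in the gas phase that comes to -28.8 kcal/mol. The first single point comes with a reaction energy in electronic energy between the separate, relaxed molecules of the two sides at M06-2X/6-311+G(d,p)//B3LYP-D3(BJ)/def2-SVP in the gas phase that comes to -29.5 kcal/mol. The second comes with a reaction energy in electronic energy between the separate, relaxed molecules of the two sides at PBE0-D3(BJ)/def2-TZVP//B3LYP-D3(BJ)/def2-SVP in the gas phase that comes to -31.8 kcal/mol.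

That leaves the difference for each single point, taken in the same order. For the first, going from B3LYP-D3(BJ)/def2-SVP to M06-2X/6-311+G(d,p)//B3LYP-D3(BJ)/def2-SVP, in electronic energy in the gas phase, raises the barrier, counted from the separated molecules, by 7.4 kcal/mol. For the second, going from B3LYP-D3(BJ)/def2-SVP to PBE0-D3(BJ)/def2-TZVP//B3LYP-D3(BJ)/def2-SVP, in electronic energy in the gas phase, raises the barrier, counted from the separated molecules, by 1.2 kcal/mol.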